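`CC(=O)[N-:8]/[N+:6](C)=[N:4]/C.C[C:1](C)=[CH2:7]`

Two bonds have to be made, N4-C7 and N8-C1, in `CC(=O)[N-:8]/[N+:6](C)=[N:4]/C.C[C:1](C)=[CH2:7]>>CC(=O)[N:8]1[N:6](C)[N:4](C)[CH2:7][C:1]1(C)C`. No bond breaks completely: N4-N6 drops to a single bond, and C7-C1 drops to a single bond.

Read the left side atom by atom. In `C/[N:4]=[N+:6](\C)[N-:8]C(C)=O` three nitrogen atoms stand in a chain, with N6 in the middle. N8 at one end carries the acetyl group and a formal negative charge, N6 carries a methyl group and a formal positive charge, and N4 at the other end carries a methyl group and is drawn double to N6. In `[CH2:7]=[C:1](C)C` C1 holds two methyl groups, and C7 is the methylene end, drawn double to C1. N4 is the atom that bonds to C7, and N8 is the atom that bonds to C1. N6 takes part in neither new bond. C7 and C1 stay joined, and so do the three nitrogen atoms, so a ring closes. The product `CC(=O)[N:8]1[N:6](C)[N:4](C)[CH2:7][C:1]1(C)C` has a five-membered ring, and its drawn formal charges are gone. The acetyl group on N8 and the methyl groups on N6 and N4 are drawn unchanged from left to right, as are the two methyl groups on C1. As drawn, from left to right, this step is a 1,3-dipolar cycloaddition of an azimine to an alkene.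

From here on the path is followed from the reactant end to the product end, with N4, C7, N8 and C1 as the atoms to watch. Two conventions are needed to read it. Unless something else is named, an energy here is an electronic energy at B3LYP-D3(BJ)/def2-SVP in the gas phase, and a barrier is counted from the complex of the two partners. By bond order is meant the Wiberg bond order in the IAO basis, by charge the IAO charge.

How far does N4 stand from C7, and N8 from C1, at a point near the start of the stretch? 3% into the stretch of the path in which the bonds change, the electronic energy at B3LYP-D3(BJ)/def2-SVP in the gas phase stands at 8.7 kcal/mol above the complex of the two partners; N4-C7 is 2.59 Å long (bond order 0.06), N8-C1 is 2.68 Å long (0.05).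

Where does the transition state lie? The transition state lies at 48% of the stretch of the path in which the bonds change.

How high is it? The calculation gives a barrier of 17.8 kcal/mol in electronic energy above the complex of the two partners at B3LYP-D3(BJ)/def2-SVP in the gas phase. Beside it stands a barrier of 23.3 kcal/mol in electronic energy above the complex of the two partners at ωB97M-V/def2-TZVP//B3LYP-D3(BJ)/def2-SVP in the gas phase.

How far have N4-C7 and N8-C1 changed at the transition state? The two forming bonds have made 39% of their change in bond order at the transition state, on average: by that measure (under 40% early, over 60% late) it is early; where it lies on the way, in per cent of the stretch, is another measure. Along the path the bonds change in one stage.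

What lengths do N4-C7 and N8-C1 have beyond the transition state? 76% into the stretch of the path in which the bonds change, the electronic energy at B3LYP-D3(BJ)/def2-SVP in the gas phase stands at 3.8 kcal/mol above the complex of the two partners; N4-C7 is 1.60 Å long (bond order 0.88), N8-C1 is 1.98 Å long (0.61). At 76% of that stretch the path is not yet at its end: the energy there lies 29.3 kcal/mol above the minimum at the product end of the path. The step has a -25.5 kcal/mol reaction energy in electronic energy between the minima at the two ends of the path at B3LYP-D3(BJ)/def2-SVP in the gas phase.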